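What can be read off the drawings before any energy is known? In `[CH:4]#[N+:3][CH2-:9]` the atoms C4, N3 and C9 stand in a row: C4 bears one hydrogen, N3 the formal positive charge, and C9 is a methylene end with the formal negative charge. In `CS(=O)(=O)[C:5](C)=[CH2:7]` the atom C5 carries a methyl group and a methylsulfonyl group, while C7 is an unsubstituted methylene end. The bonds C4-C5 and C9-C7 form, and the product `CS(=O)(=O)[C@@:5]1(C)[CH:4]=[N:3][CH2:9][CH2:7]1` holds a ring in which C5 has four carbon or sulfur neighbours. The bond C5-C7 drops to a single bond, and C4-N3 drops from a triple to a double bond.

What would one expect from that alone? The forecaster reasoned that the sulfonyl group should make the alkene a ready acceptor at C7, and, probably mistakenly, that C9 should be the nucleophilic end of a high-energy ylide (in a simple nitrile ylide that end is usually the nitrile carbon, here C4). It thought that the barrier should be kept down by this pairing. Against this the forecaster expected a cost for making C5 quaternary, and it expected a further cost from the sulfonyl group's lost conjugation with the double bond. For the reaction energy the forecaster argued that an unstable ylide would trade pi bonding for two sigma bonds, so that the product should lie well below the reactants.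

Which number is meant by the barrier has to be fixed beforehand: energies are given in electronic energy at ωB97M-V/def2-TZVP//B3LYP-D3(BJ)/def2-SVP in the gas phase, unless something else is named, and a barrier is counted from the separated molecules. With that settled, the saddle point has a barrier in electronic energy above the separated molecules at ωB97M-V/def2-TZVP//B3LYP-D3(BJ)/def2-SVP in the gas phase that comes to 0.7 kcal/mol. On the height of the climb, the blind forecast of 6.0 kcal/mol for the barrier in electronic energy above the separated molecules at ωB97M-V/def2-TZVP//B3LYP-D3(BJ)/def2-SVP in the gas phase came out 5.3 kcal/mol too high. The product side shows a reaction energy in electronic energy between the separate, relaxed molecules of the two sides at ωB97M-V/def2-TZVP//B3LYP-D3(BJ)/def2-SVP in the gas phase that comes to -77.6 kcal/mol. The blind forecast of -66.0 kcal/mol for the reaction energy in electronic energy between the separate, relaxed molecules of the two sides at ωB97M-V/def2-TZVP//B3LYP-D3(BJ)/def2-SVP in the gas phase came out 11.6 kcal/mol too high.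

What does the kind of energy do to the same saddle point? Going from electronic energy to electronic energy with zero-point energy at B3LYP-D3(BJ)/def2-SVP in the gas phase raises the barrier, counted from the separated molecules, by 1.4 kcal/mol. Next, going from electronic energy to enthalpy at B3LYP-D3(BJ)/def2-SVP in the gas phase moves the barrier, counted from the separated molecules, by 0.8 kcal/mol, which counts as about the same. Free energy is the following stage, and here the calculation finds a barrier in free energy (harmonic, 1 atm) above the separated molecules at ωB97M-V/def2-TZVP//B3LYP-D3(BJ)/def2-SVP in the gas phase that comes to 14.2 kcal/mol. How are the softest vibrations to be counted? In the treatment after Grimme, each vibration's entropy is placed between that of a harmonic oscillator and that of a free rotor, the softer the vibration the closer to the rotor, while zero-point energy and enthalpy stay harmonic. Handled that way, the step has a barrier in free energy (low modes after Grimme, 1 atm) above the separated molecules at ωB97M-V/def2-TZVP//B3LYP-D3(BJ)/def2-SVP in the gas phase that comes to 14.5 kcal/mol. With the other standard state it has a barrier in free energy (low modes after Grimme, 1 M) above the separated molecules at ωB97M-V/def2-TZVP//B3LYP-D3(BJ)/def2-SVP in the gas phase that comes to 12.6 kcal/mol.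

What do other levels say of the same geometries? On the geometries optimised at B3LYP-D3(BJ)/def2-SVP, the saddle point's and those of the minima on both sides, the barrier in electronic energy above the separated molecules in the gas phase comes to -3.9 kcal/mol at B3LYP-D3(BJ)/def2-SVP, -3.1 kcal/mol at B3LYP-D3(BJ)/6-31G(d), -2.3 kcal/mol at M06-2X/6-31G(d), -0.8 kcal/mol at ωB97X-D/def2-SVP and 0.7 kcal/mol at ωB97M-V/def2-TZVP. Against the geometry's own level, going from B3LYP-D3(BJ)/def2-SVP to B3LYP-D3(BJ)/6-31G(d)//B3LYP-D3(BJ)/def2-SVP, in electronic energy in the gas phase, moves the barrier, counted from the separated molecules, by 0.8 kcal/mol, which counts as about the same. Likewise, going from B3LYP-D3(BJ)/def2-SVP to M06-2X/6-31G(d)//B3LYP-D3(BJ)/def2-SVP, in electronic energy in the gas phase, raises the barrier, counted from the separated molecules, by 1.6 kcal/mol. Finally, going from B3LYP-D3(BJ)/def2-SVP to ωB97X-D/def2-SVP//B3LYP-D3(BJ)/def2-SVP, in electronic energy in the gas phase, raises the barrier, counted from the separated molecules, by 3.1 kcal/mol.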